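`C[C:4]1=[C:1](F)[CH2:6][O:9][S@:8](=O)[CH2:3]1>>C[C:4]([C:1](F)=[CH2:6])=[CH2:3].O=[S:8]=[O:9]`

`COC(=O)[C:1]1=[C:4](C)[CH2:3][S@:8](=O)[O:9][CH2:6]1>>COC(=O)[C:1]([C:4](C)=[CH2:3])=[CH2:6].O=[S:8]=[O:9]`

One class holds both reactions shown: taken from left to right as drawn, either one is a retro-hetero-Diels-Alder loss of sulfur dioxide from a sultine to a diene.

Same in both reactions: the left-hand side is a single sultine, a six-membered ring running C1, C4, C3, S8, O9, C6 and back to C1, and the right-hand side is two molecules, a diene and sulfur dioxide. Two ring bonds are gone on the right: C3-S8 and C6-O9. With those two gone, no ring remains: C3, C4, C1 and C6 make up the carbon chain of the diene, with C3 and C6 as its methylene ends, while S8 and O9 belong to sulfur dioxide. C3-C4 rises to a double bond, C1-C6 rises to a double bond, and O9-S8 rises to a double bond. C4-C1 drops to a single bond.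

The one group that changes from member to member sits on C1: a fluorine atom in the fluoro member, a methoxycarbonyl group in the methoxycarbonyl member. On the left-hand side, C1 is a ring carbon of the C4-C1 double bond; on the right-hand side, it is an inner diene carbon. Either way, the group stands directly on an atom whose bonds change. It is also next to C6, which parts from O9, and C3, which parts from S8, lies two bonds from C1.

For both members the reaction energy is taken between the separate, relaxed molecules of the two sides, right-hand side less left-hand side; only the kind of energy changes; level and medium stay B3LYP-D3(BJ)/def2-SVP and the gas phase; the four numbers rest on the structures optimised at B3LYP-D3(BJ)/def2-SVP, on which the harmonic frequencies are computed at the same level; two reaction energies within 1.0 kcal/mol of each other are too close to call; otherwise the more negative one is named as the lower; in the free energies the temperature is 298.15 K and each molecule is an ideal gas at 1 atm; where one molecule becomes two, vibration is traded for the free motion of a further molecule, and the entropy so gained puts the reaction energy in free energy below the electronic one.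

The fluoro member has a reaction energy of 13.7 kcal/mol in electronic energy, the methoxycarbonyl member one of 16.9 kcal/mol; the two differ by 3.2 kcal/mol, with the fluoro member the lower.

In free energy the fluoro member shows a reaction energy of -2.3 kcal/mol, the methoxycarbonyl member one of 1.3 kcal/mol; the difference comes to 3.6 kcal/mol, and the lower value belongs to the fluoro member.

On paper, the methoxycarbonyl member's reaction forwards and the fluoro member's backwards add up to an exchange, whose energy is the methoxycarbonyl member's reaction energy less the fluoro member's.

The shifts from electronic energy to free energy are -16.0 kcal/mol (the fluoro member) and -15.6 kcal/mol (the methoxycarbonyl member); that takes the difference from +3.2 kcal/mol to +3.6 kcal/mol: a change of 0.4 kcal/mol.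

The count for this class covers 306 pairs built from 266 reactions: the median sizes are 16.2 kcal/mol for the shift of a reaction energy and 0.4 kcal/mol for the change of a difference; in eight pairs out of ten the change stays at 0.7 kcal/mol or less; of 159 pairs with a lower member in electronic energy, that member is still the lower in free energy in 138, the other one in none, and the call is too close in 21; this pair was itself counted for the class.

For one more pair from the class, take the difference in free energy to be its value in electronic energy: within 0.7 kcal/mol of that value eight times out of ten; the lower member stays the lower in 138 of 159 pairs that can be ranked; for a single reaction energy the median shift is 16.2 kcal/mol: at least twice a difference's 0.4 kcal/mol; whether the harmonic treatment is right in itself, these counts do not say.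

In this pair the difference changes by 0.4 kcal/mol, within the rule's 0.7 kcal/mol; the fluoro member stays the lower member, in electronic energy and in free energy.

How often such an estimate holds was counted on some computed cases of the class; for further cases it may hold less often.

The def2-SVP basis is too small for the bonds of oxidised sulfur. With the geometries unchanged, a better level, ωB97M-V/def2-TZVP, gives electronic reaction energies of +7.3 kcal/mol for the fluoro member and +10.6 kcal/mol for the methoxycarbonyl member. In free energy that makes -5.0 kcal/mol for the methoxycarbonyl member, which is downhill, not uphill.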